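For the step `C[N+:5](C)(C)[N-:9][C:3](=[O:8])[CH2:1]c1cccnc1>>C[N:5](C)C.c1cncc([CH2:1][N:9]=[C:3]=[O:8])c1`, which bonds change, and what margin belongs on the barrier of a further step of its class?

C1-N9 has to be made, and C1-C3 and N9-N5 have to be broken. As drawn, from left to right, this step is a Curtius-type rearrangement of an N-acyl aminimide, the carbon group passing from the acyl carbon to nitrogen as the tertiary amine leaves.

The reactant `C[N+:5](C)(C)[N-:9][C:3](=[O:8])[CH2:1]c1cccnc1` is drawn with formal charges on two neighbouring nitrogens: N5 is positive and carries three methyl groups, while N9 is negative and has N5 and C3 as its two neighbours. C3 is the acyl carbon, double-bonded to O8 and singly bonded to C1. C1 is a methylene carbon whose remaining carbon bond runs to a pyridine ring, at a ring carbon with one carbon between it and the ring nitrogen. The group that passes from C3 to N9 is C1 with this ring. C3-N9, drawn single in the reactant, rises to a double bond. N5 leaves with its three methyl groups as uncharged trimethylamine, `CN(C)C`. The second product is the isocyanate `[O:8]=[C:3]=[N:9][CH2:1]c1cccnc1`: C3 now has two neighbours, N9 and O8, each joined to it by a double bond, and N9, now uncharged, bears C3 and C1.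

In this class one molecule passes through the saddle point; its barriers here are measured from the reactant at its lowest located minimum, at B3LYP-D3(BJ)/def2-SVP, on that level's own geometries and harmonic frequencies, the gas ideal at 1 atm, 298.15 K. Zero-point energy, thermal enthalpy and entropy all change on the way up; the first two changes, and minus the temperature times the third, make the electronic barrier a free energy of activation. The correction of -5.5 kcal/mol carries this step's electronic barrier, 31.9 kcal/mol, to the barrier in free energy, 26.4 kcal/mol. The corrections of 33 counted steps of the class have a median of -5.8 kcal/mol; four fifths lie from -6.1 kcal/mol to -5.3 kcal/mol; the step told here lies inside that range. The electronic barrier of a further step, lowered by 5.8 kcal/mol, estimates the barrier in free energy; the margin, 0.5 kcal/mol, was enough for at least four in five counted steps. Applied here the rule yields 26.1 kcal/mol, the calculation 26.4 kcal/mol; that leaves 0.3 kcal/mol, which is inside the margin.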